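In `C=C(C)[CH2:6][NH2:1].O=[C:2]=[NH:9]>>[H]/[N:1]=[CH:6]/C(=C)C.O=[CH:2][NH2:9]`, C2-H6 and N9-H1 have to form while C6-H6 and N1-H1 have to break. A class here gathers steps in which the same bonds change; in this step a carbon-hydrogen bond forms, a hydrogen-nitrogen bond forms, a carbon-hydrogen bond breaks, a hydrogen-nitrogen bond breaks, a carbon-nitrogen single bond becomes a double bond and a carbon-nitrogen double bond becomes a single bond; its fellow members are steps that start from two molecules, from a public data set, recomputed here. In the steps of one class the same bonds change and the same ones share an atom; the members have at most 9 non-hydrogen atoms. The amine `C=C(C)[CH2:6][NH2:1]` carries N1 on the methylene carbon C6. Besides N1, C6 bears H6, one further hydrogen and an alkene carbon, which in turn bears a methyl group and a terminal methylene. N1 bears H1 and one further hydrogen. The partner `[NH:9]=[C:2]=O` is isocyanic acid: C2 stands between an oxygen and N9, double-bonded to both, and N9 bears one hydrogen. H6 passes between the molecules from carbon to carbon, C6 to C2, and H1 from nitrogen to nitrogen, N1 to N9. At the saddle point the reacting atoms C6, H6, C2, N9, H1 and N1 form a ring of six atoms. C6-N1 rises to a double bond and N9-C2 drops to a single bond. The products are the imine `[H]/[N:1]=[CH:6]/C(=C)C`, in which C6 and N1 each bear one hydrogen, and formamide, `[NH2:9][CH:2]=O`, in which C2 bears the former H6 and N9 bears the former H1 beside its original hydrogen. The geometries come from B3LYP-D3(BJ)/def2-SVP; the barriers, electronic energies in the gas phase, count from the separated molecules. At B3LYP/def2-SVP this step's barrier is 37.9 kcal/mol, at B3LYP-D3(BJ)/def2-SVP 32.5 kcal/mol: a move by -5.4 kcal/mol. Eight of ten of the 33 steps of its class computed alike show a move between -6.7 kcal/mol and -4.8 kcal/mol, with a median of -5.6 kcal/mol: this step lies inside that span. With the median of the class added, the barrier at B3LYP/def2-SVP met the one at B3LYP-D3(BJ)/def2-SVP within 1.1 kcal/mol in eight of ten or more of the counted steps; the same sum and allowance serve for a next step computed alike. With nothing added this step's barriers at B3LYP/def2-SVP and at B3LYP-D3(BJ)/def2-SVP lie 5.4 kcal/mol apart; the class's median added gives a sum of 32.3 kcal/mol, 0.2 kcal/mol away: within the allowance. The 33 steps counted include this step.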